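The question is which bonds change in `O[CH:3]=[CH2:5].C=[C:4](C)[C:2](=O)CC>>C=[C:4](C)[CH:3](O)[CH2:5][C:2](=O)CC`, and what the barrier of this step says for a next step of its class. C3 carries a hydroxyl group and one hydrogen, and a double bond joins it to C5, a methylene end; `[CH2:5]=[CH:3]O` is vinyl alcohol. In `C=[C:4](C)[C:2](=O)CC`, C2 is a ketone carbon that bears the carbonyl oxygen and an ethyl group, and a single bond joins it to C4. C4 bears a methyl group and a double bond to a terminal methylene carbon, so the ketone group and this double bond stand on neighbouring atoms. What is called its class here: steps of two public data sets, computed anew, whose bonds form, break and change in order between the same elements and in the same pattern as this one's. The bond that must go is the single bond of the ketone partner: C2-C4 breaks. C3-C4 forms, C5-C2 forms, and C3-C5 drops to a single bond. At the saddle point these reacting atoms form a ring of four atoms, taken round in the order C2, C4, C3, C5. No bond to hydrogen or to oxygen changes, so the hydroxyl group stays on C3 and the carbonyl oxygen on C2. In `C=[C:4](C)[CH:3](O)[CH2:5][C:2](=O)CC`, C3 now bears the hydroxyl group, one hydrogen, C4 and C5; C5 is a methylene group joined to C3 and C2; C2 bears the carbonyl oxygen, the ethyl group and C5; C4 bears the methyl group, C3 and its double bond to the terminal methylene carbon. Counted from the separated molecules: electronic energies, gas phase, geometries from B3LYP-D3(BJ)/def2-SVP throughout. This step's barrier reads 66.2 kcal/mol at B3LYP/def2-SVP and 57.9 kcal/mol at B3LYP-D3(BJ)/def2-SVP, a move by -8.3 kcal/mol. Among the 189 steps of its class computed alike the median move is -7.1 kcal/mol; between -8.6 kcal/mol and -5.6 kcal/mol lie eight of ten: this step lies inside that span. For a next step of this class computed alike: add the class's median to the barrier at B3LYP/def2-SVP and allow for 1.5 kcal/mol: in eight of ten or more of these steps the sum lay that near the barrier at B3LYP-D3(BJ)/def2-SVP. On this step itself 66.2 kcal/mol with the median added gives 59.1 kcal/mol, 1.2 kcal/mol from the 57.9 kcal/mol at B3LYP-D3(BJ)/def2-SVP: within that allowance; with nothing added the two barriers lie 8.3 kcal/mol apart; this step is itself among the 189 steps counted.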